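`C[C@:9]12C[C@H:1]1[C:3](=O)[O:4]2`

A methyl group on C9 and a carbonyl group at C3 stand out in the drawing of the step, `C[C@:9]12C[C@H:1]1[C:3](=O)[O:4]2>>C[C:9]1=[CH:1]C1.O=[C:3]=[O:4]`. The steps classed with this one are steps that start from one molecule, taken from two public data sets and computed anew; they share one pattern of bonds with it: a carbon-carbon bond breaks, a carbon-oxygen bond breaks, a carbon-carbon single bond becomes a double bond and a carbon-oxygen single bond becomes a double bond. Of a structure only the changing bonds, and which of them have an atom in common, decide on membership; 9 non-hydrogen atoms is the largest member's size. The reactant, `C[C@:9]12C[C@H:1]1[C:3](=O)[O:4]2`, is a bicyclic lactone with five ring atoms. A three-membered carbon ring holds C9, C1 and a methylene carbon, and a four-membered lactone ring holds C9, C1, C3 and O4; the two rings share the C9-C1 bond. C9 is a quaternary carbon: it bears the methyl group and the ring oxygen O4, and it is bonded to C1 and to the methylene carbon. C1 bears one hydrogen and the carbonyl carbon C3. Two bonds break: C1-C3, which joins the ring carbon to the carbonyl carbon, and C9-O4, which joins the methyl-bearing carbon to the ring oxygen. C9-C1 rises to a double bond, and C3-O4 rises to a double bond. The hydrocarbon product, `C[C:9]1=[CH:1]C1`, is a cyclopropene with the methyl group on C9 and one hydrogen on C1 at its double bond. The other product, `O=[C:3]=[O:4]`, is carbon dioxide, in which C3 bears two doubly bonded oxygens, O4 among them. On geometries from B3LYP-D3(BJ)/def2-SVP throughout: electronic energies in the gas phase, with barriers from the minimum at the reactant end of the path. The barrier of this step: 44.9 kcal/mol at B3LYP/def2-SVP; 44.4 kcal/mol at B3LYP-D3(BJ)/def2-SVP; the move, -0.5 kcal/mol. That move has a median of -0.5 kcal/mol in its class (99 steps computed alike) and runs from -0.8 kcal/mol to -0.2 kcal/mol in eight of ten: this step lies inside that span. For a next step computed alike expect the barrier at B3LYP-D3(BJ)/def2-SVP within 0.3 kcal/mol of its barrier at B3LYP/def2-SVP plus the class's median: of the steps counted, eight of ten or more bear that out. Two distances for this step: 0.5 kcal/mol between its barriers at B3LYP/def2-SVP and at B3LYP-D3(BJ)/def2-SVP as they stand, 0.0 kcal/mol once the median is added (44.4 kcal/mol): the latter is within the allowance. The 99 steps counted include this step.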